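Two bonds have to be made and two broken in `CC(C)(C)c1cc[c:7](=[O:8])[nH:1]c1.[OH2:5]>>CC(C)(C)c1cc[c:7]([OH:8])[n:1]c1.[OH2:5]`: H1-O5 and O8-H5 form, H1-N1 and O5-H5 break. The step drawn here, read from left to right, is a tautomerisation by a 1,3-proton shift over one relay molecule.

Read the left side for what is there. In `CC(C)(C)c1cc[c:7](=[O:8])[nH:1]c1` the ring has six atoms and carries a tert-butyl group, and no bond to that group is made or broken. H1 is bonded to the ring nitrogen N1, and N1 is bonded to C7, which carries O8 as a carbonyl oxygen. The water `[OH2:5]` holds H5 on O5. On the right side, `CC(C)(C)c1cc[c:7]([OH:8])[n:1]c1` has the former H5 on O8 and N1 without a hydrogen, and C7-O8 drops to a single bond. O8 now belongs to a hydroxyl group on the ring. The water `[OH2:5]` holds the former H1 on O5. So the water hands one of its hydrogens to O8 and picks up another from N1: O5 loses H5 and gains H1. N1, C7 and O8 are the three atoms of the shift, and the water is the relay.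

Two hydrogens move, and a drawing gives no timing for those moves and no height for the climb. That takes a calculation. What follows is electronic energy at B3LYP-D3(BJ)/ma-def2-SVP (with p functions on hydrogen) in a conductor-like polarizable continuum model of water wherever nothing else is named, with each barrier counted from the complex of the two partners; the geometries were optimised in that medium too. The bond orders are of Wiberg's kind, in the IAO basis and the charges are IAO charges.

The atoms to watch on the climb are H5, O8, H1 and O5. In the calculation, once 24% of the stretch of the path in which the bonds change lies behind, the electronic energy at B3LYP-D3(BJ)/ma-def2-SVP (with p functions on hydrogen) in a conductor-like polarizable continuum model of water has come to 4.2 kcal/mol above the complex of the two partners; H1-O5 measures 1.64 Å (bond order 0.13), O8-H5 measures 1.55 Å (0.18), H1-N1 measures 1.04 Å (0.76), O5-H5 measures 1.01 Å (0.69).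

Where does the transition state lie? The transition state comes at 55% of the stretch of the path in which the bonds change. How far have the four bonds got by that point? The four forming and breaking bonds have made 57% of their change in bond order at the transition state, on average: by that measure (under 40% early, over 60% late) it is central; where it lies on the way, in per cent of the stretch, is another measure. The climb comes out as a barrier above the complex of the two partners, in electronic energy at B3LYP-D3(BJ)/ma-def2-SVP (with p functions on hydrogen) in a conductor-like polarizable continuum model of water that comes to 15.5 kcal/mol. Beside it stands a barrier above the complex of the two partners, in electronic energy at ωB97M-V/def2-TZVP//B3LYP-D3(BJ)/ma-def2-SVP (with p functions on hydrogen) in a conductor-like polarizable continuum model of water that comes to 16.7 kcal/mol.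

Which bonds have come further at the transition state? O8-H5 is further along than H1-N1 at the transition state, and O5-H5 is further along than H1-N1 at the transition state.

Do O8-H5 and O5-H5, the two bonds on H5, change together or one after the other? Along the path O8-H5 and O5-H5 change together. When do H1-O5 and H1-N1 reach the middle of their change? H1-O5 is half changed at 58% of the stretch of the path in which the bonds change, and H1-N1 is half changed at 58% of that stretch. Along the path the bonds change in one stage.

H1 is the atom to watch now, with N1 and O5. Past the transition state, once 74% of the stretch of the path in which the bonds change lies behind, the electronic energy at B3LYP-D3(BJ)/ma-def2-SVP (with p functions on hydrogen) in a conductor-like polarizable continuum model of water has come to 9.4 kcal/mol above the complex of the two partners; H1-O5 measures 1.02 Å (bond order 0.64), O8-H5 measures 1.01 Å (0.67), H1-N1 measures 1.54 Å (0.23), O5-H5 measures 1.55 Å (0.19). The point at 74% of that stretch is not the path's end: its energy stands 3.4 kcal/mol above the minimum at the product end of the path. The calculation gives the step a 6.0 kcal/mol reaction energy between the minima at the two ends of the path, in electronic energy at B3LYP-D3(BJ)/ma-def2-SVP (with p functions on hydrogen) in a conductor-like polarizable continuum model of water.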